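The bonds to be made and broken carry their labels in `[CH:2]#[N+:9][O-:7].C/[N:4]=[CH:8]/CC(F)(F)F>>C[N:4]1[CH:2]=[N:9][O:7][C@@H:8]1CC(F)(F)F`. The step drawn here, read from left to right, is a 1,3-dipolar cycloaddition of a nitrile oxide to an imine. Two bonds form: C2-N4 joins the carbon of the nitrile oxide to the imine nitrogen, and O7-C8 joins its oxygen to the imine carbon. What gets broken is never a whole link between two atoms: the C2-N9 triple bond drops to a double bond, and the N4-C8 double bond drops to a single bond. The nitrile oxide `[CH:2]#[N+:9][O-:7]` is a chain of three atoms, C2, N9 and O7, with one hydrogen on C2, a formal positive charge on N9 and a formal negative charge on O7. The imine `C/[N:4]=[CH:8]/CC(F)(F)F` has a methyl group on N4, while C8 carries one hydrogen and a methylene group that bears a trifluoromethyl group. The product `C[N:4]1[CH:2]=[N:9][O:7][C@@H:8]1CC(F)(F)F` is a five-membered ring of N4, C2, N9, O7 and C8, drawn with no formal charges. C8 is a drawn stereocentre, carrying O7, N4, hydrogen and the methylene group. The geometries are those optimised in the gas phase, and a solvent model enters by single-point energies on them; the level is B3LYP-D3(BJ)/def2-SVP throughout, and the kind of energy is electronic; as its zero a barrier has the separated molecules. This step has a barrier of 9.0 kcal/mol in the gas phase and one of 10.8 kcal/mol in a conductor-like polarizable continuum model of acetonitrile, a shift of +1.8 kcal/mol with the change of medium. Among the steps counted for the class, 73 in all, this change of medium moves the barrier by +2.2 kcal/mol in the median; +0.6 kcal/mol to +3.2 kcal/mol covers eight of ten steps; this step belongs to those counted and lies within that span. For a further step that belongs to this class, the class's rule gives that step's barrier in the conductor-like model of acetonitrile as the one in the gas phase plus 2.2 kcal/mol, plus or minus 1.6 kcal/mol (so far does the span reach from its median); the margin is on the shift alone, not on how true the continuum model is; more than half of the median shift is margin here (1.6 kcal/mol of 2.2 kcal/mol): the direction carries to a further step, the size much less so. This step's barrier by the rule is 9.0 kcal/mol plus 2.2 kcal/mol, which is 11.2 kcal/mol; the barrier computed in the conductor-like model of acetonitrile is 10.8 kcal/mol, a distance of 0.4 kcal/mol, inside the margin; with nothing added the gap would be 1.8 kcal/mol.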